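Here is the problem as it is set. We are given `C[CH:3]([OH:1])[C:7](C)=[C:8](O)O>>C/[CH:3]=[C:7](\C)[C:8](O)(O)[OH:1]`, a single reactant going to a single product. We are asked how high the barrier is, and which of the two carbon-oxygen bonds that change is further along at the transition state. The convention for the answer: what follows is electronic energy at B3LYP-D3/TZVP in the gas phase wherever nothing else is named, with each barrier counted from the reactant as the data set optimised it on its own. The RGD1 data set reports no path followed from this saddle point at a DFT level; it assigned the saddle point to this reaction with a trained classifier; the energies, at B3LYP-D3/TZVP, are the set's own, and the bond orders and charges are ours, at B3LYP-D3(BJ)/def2-SVP on the set's geometries. The data set lists this step in the opposite direction: the side told here as the reactant is the one that it lists as the product, and the barrier told here is counted from the data set's own energies of the saddle point and of that side.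

Let us read the structures on the board. In the reactant `C[CH:3]([OH:1])[C:7](C)=[C:8](O)O`, the hydroxyl oxygen O1 sits on C3, which also carries a methyl group and a hydrogen. C3 is bonded to C7, which carries a methyl group and is doubly bonded to C8, and C8 carries two hydroxyl groups. In the product `C/[CH:3]=[C:7](\C)[C:8](O)(O)[OH:1]`, O1 is bonded to C8, which now bears three hydroxyl groups, and the double bond lies between C3 and C7. So C3-O1 breaks and C8-O1 forms. C3-C7 rises to a double bond, and C8-C7 drops to a single bond. The atoms O1, C3, C7 and C8 make up a ring of four atoms at the transition state. No hydrogen changes its place, so the hydroxyl group is handed over as a whole between the two outer carbons of a three-carbon frame.

What would one say about the height of the barrier with nothing but the drawing? The forecaster reasoned that a four-membered arrangement of this kind is disfavoured by its orbitals, so that the barrier should be costly. The forecaster pictured the carbon frame at the transition state as an allyl cation paired with a hydroxide-like oxygen. It reasoned that the two hydroxyl groups on C8 and the two methyl groups would spread the positive charge (mistakenly for the methyl on C7, since an allyl cation carries its charge on the outer carbons), so that stretching the old carbon-oxygen bond should cost less than in a bare allyl alcohol.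

For this case the calculation gives a barrier of 53.9 kcal/mol in electronic energy at B3LYP-D3/TZVP in the gas phase (above the reactant as the data set optimised it on its own). On the barrier: the blind forecast of 42.0 kcal/mol for the barrier in electronic energy at B3LYP-D3/TZVP in the gas phase (above the reactant as the data set optimised it on its own) was 11.9 kcal/mol too low. For the balance of the two sides the calculation gives a reaction energy of -2.4 kcal/mol in electronic energy at B3LYP-D3/TZVP in the gas phase (between the molecules of the two sides, each as the data set optimised it on its own). For the way back we have a reverse barrier in electronic energy at B3LYP-D3/TZVP in the gas phase (above the product as the data set optimised it on its own) that comes to 56.2 kcal/mol.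

Now the geometry of the four-atom ring. The forecaster expected a transition state leaning toward the product, with the forming bond a little shorter than the breaking one. The saddle point of the calculation shows 2.26 Å for C3-O1 and 2.33 Å for C8-O1 at the transition state. The guess that the forming bond would be the shorter of the two did not hold. On the breaking bond: the forecast of 2.12 Å for C3-O1 was 0.14 Å too short, which counts as a hit. On the forming bond: the forecast of 2.02 Å for C8-O1 was 0.31 Å too short.

Distances alone do not tell us how far each bond has changed, so we turn to bond orders, and we say what we mean by them: bond orders are Wiberg bond orders in the IAO basis and charges are IAO charges, at B3LYP-D3(BJ)/def2-SVP on the data set's geometries. The calculation gives a bond order of 0.31 for C3-O1 at the transition state and a bond order of 0.22 for C8-O1. On how far each has come: C3-O1 stands at 68% of its change in bond order, and C8-O1 stands at 22% of its change in bond order. In the carbon frame we find a bond order of 1.47 for C3-C7 and a bond order of 1.26 for C8-C7.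

How is the charge spread over the ring at that point? The calculation puts O1 with a charge of -0.86 e, C8 with a charge of 0.53 e and C3 with a charge of 0.04 e.

That leaves the second question of the problem, and here at the transition state, C3-O1 is further along than C8-O1.

Answer: a barrier of 53.9 kcal/mol in electronic energy at B3LYP-D3/TZVP in the gas phase (above the reactant as the data set optimised it on its own); C3-O1 further along than C8-O1 at the transition state.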